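Student: What happens when this molecule closes its ring, and what does the closure take?

Tutor: Start with the drawing, `C[C:2](=[CH2:7])[CH-:3][N+:4](c1ccccc1)=[CH2:6]>>C[C:2]1=[CH:3][N:4](c2ccccc2)[CH2:6][CH2:7]1`, and look at what sits around the reacting atoms. A methyl group stands on C2 and a phenyl group stands on N4. C6 and C7 are both methylene ends, with no substituent of their own. C3 carries one hydrogen and the formal negative charge, and N4 carries the formal positive charge. C7 is double-bonded to C2, and C6 is double-bonded to N4.

The step drawn here, read from left to right, is a 1,5-electrocyclisation of a C-vinyl azomethine ylide.

Now count the changes. One bond forms, C6-C7, and the drawing shows no bond breaking. C3-C2 rises to a double bond. N4-C6 drops to a single bond. C2-C7 drops to a single bond as well. The product holds a five-membered ring with the nitrogen inside it.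

That leaves some open questions. How long is the new bond at the saddle point? How far have the four bonds moved by then? What happens to the charges on the two joining carbons? And where does the energy go along the way?

One convention comes in here: by bond order is meant the Wiberg bond order in the IAO basis, by charge the IAO charge, at B3LYP-D3(BJ)/def2-SVP.

Take the distance between the two methylene ends. The optimised saddle point has C6-C7 measuring 2.51 Å at the transition state, and the ring has C6-C7 measuring 1.55 Å at the product end of the path. The new bond appears in the calculation as C6-C7 with a bond order of 0.42 at the transition state. C6-C7 stands at 31% of its change in bond order. The three bonds of the chain appear as C3-C2 with a bond order of 1.46, N4-C6 with a bond order of 1.28 and C2-C7 with a bond order of 1.44.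

What about the joining carbons themselves? The methylene end on nitrogen has a charge of -0.34 e on C6 at the reactant end of the path and a charge of -0.27 e on C6 at the transition state. Its partner has a charge of -0.37 e on C7 at the reactant end of the path and a charge of -0.35 e on C7 at the transition state.

Where on the path does this structure stand, and do the bonds change in one sweep? Here the saddle point is early, and along the path the bonds change in one stage.

That brings us to the energies. From here on, read every energy as electronic energy at ωB97M-V/def2-TZVP on geometries from B3LYP-D3(BJ)/def2-SVP in the gas phase unless the sentence names something else, and every barrier as measured from the minimum at the reactant end of the path.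

How high is the pass? The closure has to cross a barrier of 8.3 kcal/mol in electronic energy above the minimum at the reactant end of the path at ωB97M-V/def2-TZVP//B3LYP-D3(BJ)/def2-SVP in the gas phase.

And where does the step end? Arrival at the ring `CC1=CN(c2ccccc2)CC1` comes with a -49.2 kcal/mol reaction energy in electronic energy between the minima at the two ends of the path at ωB97M-V/def2-TZVP//B3LYP-D3(BJ)/def2-SVP in the gas phase.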